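Question: which bonds change between the two structures of this step, and how high is its barrier?

As drawn in `C[N:2]([C:1](OC1CC1)=[O:9])[Si:7](C)(C)C>>C/[N:2]=[C:1](\OC1CC1)[O:9][Si:7](C)(C)C`, N2 carries three groups: a methyl group, the trimethylsilyl group through Si7, and the carbonyl carbon C1. The step drawn here, read from left to right, is a 1,3-shift of a silyl group from nitrogen to oxygen.

The reactant `C[N:2]([C:1](=[O:9])OC1CC1)[Si:7](C)(C)C` is a carbamate. Its carbon C1 bears three atoms: the doubly bonded oxygen O9, the nitrogen N2, and a second oxygen that carries a cyclopropyl group. That cyclopropyl group is a three-membered ring of carbon atoms, attached to its oxygen through one ring carbon. Silicon Si7 bears three methyl groups and, in the reactant, N2 as its fourth neighbour. O9 has C1 as its one neighbour. The atoms N2, C1 and O9 make a chain, with Si7 on the nitrogen end and the oxygen end open. Neither structure carries a formal charge, and the two are isomers: no atom enters or leaves.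

Four bonds between labelled atoms change. The Si7-N2 bond breaks and the Si7-O9 bond forms. N2-C1 rises to a double bond, and C1-O9 drops to a single bond. The methyl group on nitrogen, the three methyl groups on silicon and the cyclopropyloxy group on carbon keep their places. In the product `C/[N:2]=[C:1](\OC1CC1)[O:9][Si:7](C)(C)C`, O9 now bears the trimethylsilyl group, and N2 bears the methyl group as its one substituent beside C1.

Electronic energies in the gas phase, barriers from the reactant at its lowest located minimum; both levels on geometries from B3LYP-D3(BJ)/def2-SVP. This step's barrier is 22.4 kcal/mol at B3LYP/def2-SVP and 24.3 kcal/mol at B3LYP-D3(BJ)/def2-SVP: it moves by +1.9 kcal/mol. The 92 steps of its class computed alike show +1.0 kcal/mol in the median for that change, eight of ten between +0.5 kcal/mol and +1.4 kcal/mol: this step lies over the upper end of that span. What to allow for on a next step of this class computed alike: 0.5 kcal/mol around the barrier at B3LYP/def2-SVP with the class's median added, as in eight of ten or more of these steps. For this step the sum did not come within the allowance: 23.4 kcal/mol, 0.9 kcal/mol from its barrier at B3LYP-D3(BJ)/def2-SVP; taken as it is, the barrier at B3LYP/def2-SVP misses that at B3LYP-D3(BJ)/def2-SVP by 1.9 kcal/mol; this step is itself among the 92 steps counted.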